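In `C/[N:4]=[N+:7](\C)[N-:9]C(=O)C(F)(F)F.c1coc([C:2]#[CH:8])n1>>C[N:4]1[N:7](C)[N:9](C(=O)C(F)(F)F)[CH:8]=[C:2]1c1ncco1` the bonds to make are N4-C2 and N9-C8, each joining an end of a nitrogen chain to an alkyne carbon. No bond is drawn as broken outright: N4-N7 drops to a single bond, and C2-C8 is a triple bond on the left and a double bond on the right.

The step drawn here, read from left to right, is a 1,3-dipolar cycloaddition of an azimine to an alkyne.

The left side holds two molecules. One is the azimine, a chain of three nitrogens. N4 is the end of the chain that carries a methyl group, and it is drawn with a double bond to N7. N7, the middle nitrogen, carries the second methyl group and the formal positive charge. N9, the other end, carries the formal negative charge and a trifluoroacetyl group, attached through its carbonyl carbon. The other molecule is a terminal alkyne. C8 carries the alkyne hydrogen. C2 is attached to an oxazole ring, at the ring carbon that stands between the ring oxygen and the ring nitrogen.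

The right side holds one molecule, built around a new ring of five atoms: N4, N7, N9, C8 and C2. The drawing of this product has no formal charges. The two new bonds place the partners in one particular way round: the oxazole-bearing carbon C2 is bonded to the methyl-bearing end N4, and the hydrogen-bearing carbon C8 is bonded to the acylated end N9.

Each reaction energy is taken between the separate, relaxed molecules of the two sides; the geometries come from B3LYP-D3(BJ)/def2-SVP and stay the same at both levels; the comparison is of electronic energies in the gas phase. At M06-2X/def2-TZVP this step's reaction energy is -63.7 kcal/mol; at ωB97M-V/def2-TZVP it is -66.2 kcal/mol: the reaction energy shifts by -2.5 kcal/mol. Over 413 counted steps of this class, the median shift is -2.8 kcal/mol, with eight of ten between -3.7 kcal/mol and -1.8 kcal/mol; this step is among those counted and lies inside that span. For a further step of this class, take 2.8 kcal/mol off its reaction energy at M06-2X/def2-TZVP to estimate the one at ωB97M-V/def2-TZVP, allowing 1.0 kcal/mol, that span's farthest reach from its median; the margin is on the shift between the two levels alone, not on how accurate either level is. This step by the rule: -63.7 kcal/mol less 2.8 kcal/mol comes to -66.5 kcal/mol; the calculation at ωB97M-V/def2-TZVP has -66.2 kcal/mol, 0.3 kcal/mol away, inside the margin.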